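`[CH:1]#[CH:8].CC(C)O[BH:2]OC(C)C`

Right, let us start with what is on the board. Boron B2 carries two isopropoxy groups, each joined through its oxygen, and its third neighbour is the hydrogen H2. Each isopropoxy group has a carbon on the oxygen that bears two methyl groups. On the other partner, C1 and C8 are joined by a triple bond, and each of these two carbons has one hydrogen and no other substituent. The oxygens sit next to the reacting boron, and only hydrogens sit on the reacting carbons. On the right of the arrow, C1 bears B2 beside its own hydrogen, C8 bears the former H2 beside its own hydrogen, and C1 and C8 are drawn with a double bond.

Here is the step as we draw it: `[CH:1]#[CH:8].CC(C)O[BH:2]OC(C)C>>CC(C)O[B:2](OC(C)C)[CH:1]=[CH2:8]`. The step drawn here, read from left to right, is a hydroboration of an alkyne by a free monomeric borane, boron and hydrogen adding to one side over four centres.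

Reading across the arrow, two bonds form, C1-B2 and C8-H2, and one breaks, B2-H2. The isopropoxy groups stay on B2 on both sides.

For the numbers we fix two conventions. The level is B3LYP-D3(BJ)/def2-SVP in the gas phase and the energies are given in electronic energy, unless something else is named; a barrier is counted from the complex of the two partners. The charges are IAO charges and the bond orders are of Wiberg's kind, in the IAO basis.

Now we write our questions on the board. How high is the barrier from the complex of the two partners? How far have the bond changes come at the transition state? Which of the two new bonds has come further there? And where on the way does the transition state lie? The transition state lies at 48% of the stretch of the path in which the bonds change.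

We put our eyes on C1-B2, C8-H2 and B2-H2. 48% into the stretch of the path in which the bonds change, the electronic energy at B3LYP-D3(BJ)/def2-SVP in the gas phase stands at 37.2 kcal/mol above the complex of the two partners; C1-B2 is 1.80 Å long (bond order 0.53), C8-H2 is 1.73 Å long (0.18), B2-H2 is 1.27 Å long (0.69).

How high is the barrier? The calculation finds a 37.2 kcal/mol barrier in electronic energy above the complex of the two partners at B3LYP-D3(BJ)/def2-SVP in the gas phase. Right beside it stands a 38.5 kcal/mol barrier in electronic energy above the complex of the two partners at ωB97M-V/def2-TZVP//B3LYP-D3(BJ)/def2-SVP in the gas phase.

How far have the bond changes come? Judged by how far the bond changes have come at the transition state, 33% on average (under 40% early, over 60% late), the transition state is early; the per cent of the stretch says where it lies on the way, which is another measure.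

Which of the two new bonds has come further at that point? C1-B2 is further along than C8-H2 at the transition state. And how does the breaking B2-H2 stand against C1-B2? At the transition state, B2-H2 is less advanced than C1-B2.

As for the shape of the profile, the path runs in one stage.

Our eyes go next to C8 and H2, and to the boron B2 that H2 has been bonded to. 98% into the stretch of the path in which the bonds change, the electronic energy at B3LYP-D3(BJ)/def2-SVP in the gas phase stands at 10.8 kcal/mol below the complex of the two partners; C1-B2 is 1.56 Å long (bond order 0.92), C8-H2 is 1.11 Å long (0.90), B2-H2 is 2.03 Å long (0.04). The point at 98% of that stretch is not the path's end: its energy stands 37.0 kcal/mol above the minimum at the product end of the path. For the whole step, the calculation gives a -47.8 kcal/mol reaction energy in electronic energy between the minima at the two ends of the path at B3LYP-D3(BJ)/def2-SVP in the gas phase.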